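A: Start with the bonds. In `COC(=O)[C:9]#[C:1][CH2:7][O:4][CH:8]=[CH2:5]` the C5-C9 bond forms and the O4-C7 bond breaks. Around them, C8-O4 rises to a double bond and C7-C1 rises to a double bond. C5-C8 drops to a single bond, and C1-C9 drops to a double bond.

B: Then the vinyl ether end becomes an aldehyde and the alkyne becomes an allene, which is `COC(=O)[C:9]([CH2:5][CH:8]=[O:4])=[C:1]=[CH2:7]`. How are the reacting atoms arranged at the saddle point?

A: They form a ring of six atoms: C5, C8, O4, C7, C1 and C9. The ester group stays on C9 as drawn on both sides.

B: How high is the barrier, and what do the products return?

A: The convention comes before any energy: the level is B3LYP-D3(BJ)/def2-SVP in the gas phase and the energies are given in electronic energy, unless something else is named; a barrier is counted from the reactant at its lowest located minimum. For the climb the optimised structures yield a barrier of 25.5 kcal/mol in electronic energy above the reactant at its lowest located minimum at B3LYP-D3(BJ)/def2-SVP in the gas phase. Across the whole step there is a -27.7 kcal/mol reaction energy in electronic energy between the separate, relaxed molecules of the two sides at B3LYP-D3(BJ)/def2-SVP in the gas phase.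

B: The saddle point and the minima on both sides were optimised there, and every other level is a single point on those geometries. What comes out when only the basis set is exchanged?

A: Then the calculation finds a barrier of 26.3 kcal/mol in electronic energy above the reactant at its lowest located minimum at B3LYP-D3(BJ)/def2-TZVP//B3LYP-D3(BJ)/def2-SVP in the gas phase. Against the geometry's own level, in electronic energy in the gas phase, the change from B3LYP-D3(BJ)/def2-SVP to B3LYP-D3(BJ)/def2-TZVP//B3LYP-D3(BJ)/def2-SVP moves the barrier, counted from the reactant at its lowest located minimum, by 0.8 kcal/mol, which counts as about the same. The reaction energy there is a -26.8 kcal/mol reaction energy in electronic energy between the separate, relaxed molecules of the two sides at B3LYP-D3(BJ)/def2-TZVP//B3LYP-D3(BJ)/def2-SVP in the gas phase.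

B: Now back to the original basis set, with the next level by name.

A: That single point has a barrier of 24.3 kcal/mol in electronic energy above the reactant at its lowest located minimum at PBE0-D3(BJ)/def2-SVP//B3LYP-D3(BJ)/def2-SVP in the gas phase. As for the shift, in electronic energy in the gas phase, the change from B3LYP-D3(BJ)/def2-SVP to PBE0-D3(BJ)/def2-SVP//B3LYP-D3(BJ)/def2-SVP lowers the barrier, counted from the reactant at its lowest located minimum, by 1.2 kcal/mol. The two sides are separated by a -28.9 kcal/mol reaction energy in electronic energy between the separate, relaxed molecules of the two sides at PBE0-D3(BJ)/def2-SVP//B3LYP-D3(BJ)/def2-SVP in the gas phase.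

B: One level is left. What does it assign to this same saddle point?

A: It assigns a barrier of 29.3 kcal/mol in electronic energy above the reactant at its lowest located minimum at ωB97M-V/def2-TZVP//B3LYP-D3(BJ)/def2-SVP in the gas phase. For the products it has a -26.7 kcal/mol reaction energy in electronic energy between the separate, relaxed molecules of the two sides at ωB97M-V/def2-TZVP//B3LYP-D3(BJ)/def2-SVP in the gas phase.

B: And its shift against the geometry's own level?

A: Here in electronic energy in the gas phase, the change from B3LYP-D3(BJ)/def2-SVP to ωB97M-V/def2-TZVP//B3LYP-D3(BJ)/def2-SVP raises the barrier, counted from the reactant at its lowest located minimum, by 3.8 kcal/mol.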